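Start with the groups on the reacting atoms in the reaction as drawn: `[CH:7]#[N+:2][NH-:8].CC(=O)c1ccc([C:1]#[C:5]C)cc1>>CC(=O)c1ccc(-[c:1]2[cH:7][n:2][nH:8][c:5]2C)cc1`. The step drawn here, read from left to right, is a 1,3-dipolar cycloaddition of a nitrile imine to an alkyne. The nitrile imine is a chain of three atoms, C7, N2 and N8, and its two ends are the atoms that react. It is the bare parent of its kind, with a hydrogen as the sole substituent at each end. C7 carries one hydrogen and is triply bonded to N2. N2 carries the formal positive charge and no hydrogen. N8 carries one hydrogen and the formal negative charge. The alkyne offers C1 and C5, joined by a triple bond, and each of these two carbons bears a different group. C1 carries a benzene ring, and C5 carries a methyl group. On the benzene ring an acetyl group stands para to C1. Two bonds form: C7-C1 joins the carbon end of the nitrile imine to the ring-bearing alkyne carbon, and N8-C5 joins its nitrogen end to the methyl-bearing alkyne carbon. C7-N2 and C1-C5 each drop from a triple to a double bond as drawn. The new ring is a pyrazole of five atoms, with a hydrogen on C7, a hydrogen on N8, the methyl group on C5, the benzene ring on C1, and no formal charge on N2 or N8. Counted from the complex of the two partners: electronic energies, gas phase, geometries from B3LYP-D3(BJ)/def2-SVP throughout. At B3LYP-D3(BJ)/def2-SVP this step's barrier is 14.3 kcal/mol, at B3LYP-D3(BJ)/def2-TZVP 14.8 kcal/mol: a move by +0.5 kcal/mol. Of its class 121 steps are computed alike: for them that move has a median of +0.8 kcal/mol, and eight of ten lie between 0.0 kcal/mol and +1.2 kcal/mol: this step lies inside that span. For a next step of this class computed alike: add the class's median to the barrier at B3LYP-D3(BJ)/def2-SVP and allow for 0.8 kcal/mol: in eight of ten or more of these steps the sum lay that near the barrier at B3LYP-D3(BJ)/def2-TZVP. Left as they are, this step's two barriers are 0.5 kcal/mol apart; the class's median added gives a sum of 15.1 kcal/mol, 0.3 kcal/mol away: within the allowance. This step is itself among the 121 steps counted.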